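Which bonds change in this step, how high is its barrier, and what do I allow for on a next step of its class?

Let us begin with the drawing, where the groups on the reacting atoms can be read straight off: `C/[N+:6]([CH2-:9])=[CH:5]/C#N.C/[CH:2]=[CH:3]/C=O>>C[N:6]1[CH2:9][C@@H:2](C)[C@H:3](C=O)[C@@H:5]1C#N`. The step drawn here, read from left to right, is a 1,3-dipolar cycloaddition of an azomethine ylide to an alkene.

Take the first molecule, `[CH2-:9]/[N+:6](C)=[CH:5]\C#N`. Its reacting atoms are the chain C9, N6, C5. N6 stands between the two carbons, bears a methyl group and carries a formal positive charge. C9 is a methylene end with a formal negative charge and two hydrogens. C5 is doubly bonded to N6 and bears one hydrogen and a cyano group, so the cyano group sits directly on a reacting atom.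

Now the second molecule, `C/[CH:2]=[CH:3]/C=O`. Its double bond joins C2 and C3. C2 bears a hydrogen and a methyl group, and C3 bears a hydrogen and an aldehyde group.

The labels tell us which ends meet. C5-C3 forms, joining the carbon with the cyano group to the carbon with the aldehyde group. C9-C2 forms, joining the methylene end to the carbon with the methyl group. C3-C2 and C5-N6 each drop to a single bond. The transition state of this step has the exo shape, with the aldehyde's carbonyl group s-trans to the reacting C3-C2 double bond.

What is new in the product, `C[C@@H:2]1[CH2:9][N:6](C)[C@@H:5](C#N)[C@H:3]1C=O`, is a five-membered ring of N6, C9, C2, C3 and C5. N6 is neutral and keeps its methyl group, the formal charges are gone, and C2, C3 and C5 are stereocentres, each with one hydrogen and its original group.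

Counted from the complex of the two partners: electronic energies, gas phase, geometries from B3LYP-D3(BJ)/def2-SVP throughout. Counted from the separated molecules this step's barrier at B3LYP-D3(BJ)/def2-SVP is negative, -0.5 kcal/mol: the two first bind to a complex 12.1 kcal/mol below them, and the saddle point still lies below where they started; so the barriers here count from that complex. Keep basis-set superposition in mind: with a double-zeta basis, partners that sit close use each other's basis functions, so the complex and the saddle point both come out a few kcal/mol too low relative to the separated molecules. The barrier of this step: 11.6 kcal/mol at B3LYP-D3(BJ)/def2-SVP; 12.0 kcal/mol at B3LYP-D3(BJ)/def2-TZVP; the move, +0.4 kcal/mol. The class's own record, 308 steps computed alike: a median move of +1.4 kcal/mol, eight of ten from +0.8 kcal/mol to +1.9 kcal/mol: this step lies under the lower end of that span. The barrier at B3LYP-D3(BJ)/def2-SVP with the class's median added came within 0.6 kcal/mol of the barrier at B3LYP-D3(BJ)/def2-TZVP in eight of ten or more of these steps: allow for as much on a next step of the class. On this step itself 11.6 kcal/mol with the median added gives 13.0 kcal/mol, 1.0 kcal/mol from the 12.0 kcal/mol at B3LYP-D3(BJ)/def2-TZVP: outside that allowance; taken as it is, the barrier at B3LYP-D3(BJ)/def2-SVP misses that at B3LYP-D3(BJ)/def2-TZVP by 0.4 kcal/mol; this step is itself among the 308 steps counted.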